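Let us begin at the reactant end of the path, before any bond has started to change, and put the whole reaction on the board: `CC(C)(C)[C@H:2](C)[c:6]1[n:1][o:7][c:4](=O)[o:5]1>>CC(C)(C)[C@H:2](C)[N:1]=[C:6]=[O:5].O=[C:4]=[O:7]`. As drawn, from left to right, this step is a loss of carbon dioxide from a dioxazolone to an isocyanate (the Lossen type).

What do you have on the left? One neutral molecule built around a five-membered ring of two carbons, two oxygens and one nitrogen. Go round that ring by the labels: C6 is bonded to N1, N1 to O7, O7 to C4, C4 to O5, and O5 back to C6. C4 also carries an oxygen outside the ring, as a carbonyl group.

Which groups sit on or next to the reacting atoms? The ring has one carbon substituent, and it stands on C6: that is C2. C2 is a stereocentre with four different partners: one hydrogen, a methyl group, a tert-butyl group and C6. N1, O5 and O7 carry nothing outside the ring.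

And on the right? Two molecules. The isocyanate has the chain C2, N1, C6, O5, with the same hydrogen, methyl group and tert-butyl group still on C2. The carbon dioxide is C4 with O7 and its carbonyl oxygen.

Which bonds have to change to get from one side to the other? Follow C2 to begin with. C2-C6 breaks and C2-N1 forms, so the whole carbon group passes from C6 to N1. Now look at the ring. N1-O7 breaks, and C4-O5 breaks, so the ring opens at two places and two fragments part. That makes one bond that forms and three that break.

What happens to the atoms left at those broken ends? Two bonds change their order. C6-O5 rises to a double bond, and O7-C4 rises to a double bond. At C2, as drawn, the hydrogen, the methyl group and the tert-butyl group keep their arrangement, with N1 standing in the place of C6.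

At B3LYP-D3(BJ)/def2-SVP in the gas phase: electronic energies, counted from the minimum at the reactant end of the path; a bond's progress is the share made of its change in Wiberg bond order between the path's two ends. 36.5 kcal/mol is the barrier, -45.9 kcal/mol the reaction energy. The saddle point in numbers: C2-N1 2.21 Å (bond order 0.15), C2-C6 1.57 Å (bond order 0.80), N1-O7 1.95 Å (bond order 0.34) and C4-O5 2.14 Å (bond order 0.19). There the four forming and breaking bonds have come 45% of their way on the mean; in its class, 239 steps computed alike, the median is 45% and eight of ten lie between 44% and 46%: this step lies at that median. Of these steps the half with a reaction energy of -46.1 kcal/mol or under has its saddle points at a median of 45%, the other half at 45%: within a point of each other: in this class the two halves do not part; this step is of the less downhill half. Taken class by class, 154 classes computed alike: the classes' saddle points lie at a median of 26% in the third with the most downhill median reaction energies (-108.0 kcal/mol to -35.0 kcal/mol), 39% in the middle third, 51% in the third at the uphill end (-10.0 kcal/mol to +38.3 kcal/mol); this step's class, at -46.1 kcal/mol, belongs to the first third; for related steps textbooks know this direction, the more downhill the earlier the saddle point, as the Hammond postulate. In this step's class the bonds have come within one point of the class's median in eight of ten or more of the steps: so much to allow for on a next step of the class.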